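Here is a single starting molecule with two routes open to it: `CC(C)[C:9]([CH2:5][O:6][CH:3]=[CH2:7])=[CH2:2]` goes to `CC(C)[C:9](=[CH2:5])[CH2:2][CH2:7][CH:3]=[O:6]` on both, and the two routes differ only in the shape of the ring at the transition state, a boat on one and a chair on the other. Written out with its atom labels, the step is the same on each route: `CC(C)[C:9]([CH2:5][O:6][CH:3]=[CH2:7])=[CH2:2]>>CC(C)[C:9](=[CH2:5])[CH2:2][CH2:7][CH:3]=[O:6]`.

I start with the drawing. C9 carries the isopropyl group and a double bond out to the methylene end C2. C9 is also joined to C5, C5 to O6, and O6 to C3, and C3 has a double bond out to the methylene end C7. That makes a chain of six atoms: C2, C9, C5, O6, C3, C7. C2 and C7 stand at its two ends. The isopropyl group stays on C9 through the whole step.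

Now compare the product. C7-C2 forms. O6-C5 breaks. C3-O6 rises to a double bond, and C3 becomes an aldehyde carbon. C5-C9 rises to a double bond, which gives a new methylene end on C9. C7-C3 drops to a single bond, and C9-C2 drops to a single bond. The six reacting atoms form a ring of six atoms at the transition state, on the boat path and on the chair path alike. Both paths share this whole list of bond changes. What separates them is the name of the ring shape.

That leaves several open questions for anyone planning around this molecule. Bond orders come up below, and bond orders are Wiberg bond orders in the IAO basis, at B3LYP-D3(BJ)/def2-SVP. How long are C7-C2 and O6-C5 at each transition state, and which of the two has come further? How high is each barrier, counted from the shared starting molecule? And what, beyond the name, sets the two transition states apart?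

Take the boat path. Its optimised saddle point has lengths of 2.43 Å for C7-C2 and 1.96 Å for O6-C5 at the boat transition state. One bond is being made here and the other is being broken, so which has come further on this path? O6-C5 is further along than C7-C2 at the boat transition state.

The chair path starts from the same molecule and gets the same two questions. Its saddle point in the calculation shows lengths of 2.37 Å for C7-C2 and 1.93 Å for O6-C5 at the chair transition state. As for the two bonds on this path, at the chair transition state, C7-C2 is less advanced than O6-C5.

Next comes the height of each barrier. What follows is electronic energy at ωB97M-V/def2-TZVP on geometries from B3LYP-D3(BJ)/def2-SVP in the gas phase wherever nothing else is named, with each barrier counted from the reactant at its lowest located minimum. Set next to each other in the calculation, from the chair path to the boat path the barrier in electronic energy above the reactant at its lowest located minimum at ωB97M-V/def2-TZVP//B3LYP-D3(BJ)/def2-SVP in the gas phase goes up by 3.6 kcal/mol, from 34.2 kcal/mol to 37.8 kcal/mol. With that gap on the table, the chair path is favoured over the boat path, of the paths computed.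

Both paths end at the same drawn product, and the energy of that end point is worth a look. The reaction energy in electronic energy between the separate, relaxed molecules of the two sides at ωB97M-V/def2-TZVP//B3LYP-D3(BJ)/def2-SVP in the gas phase on the chair path, -16.2 kcal/mol, and that on the boat path, -16.3 kcal/mol, are about the same.

Where does each saddle point stand on its way from reactant to product? The transition state is central in both paths. How do the two shapes share out the work between the bond being made and the bond being broken? The two paths are about the same in the share of its change in bond order that C7-C2 has made and the share of its change in bond order that O6-C5 has made, all at the transition state.

The new bond can also be read straight across the two shapes. C7-C2 at the boat transition state, 2.43 Å, is longer than that bond at the chair transition state, 2.37 Å.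

One question remains: how do the two barriers look at the level used for the geometries? The barrier in electronic energy above the reactant at its lowest located minimum at B3LYP-D3(BJ)/def2-SVP in the gas phase on the chair path, 28.6 kcal/mol, is lower than that on the boat path, 32.1 kcal/mol.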